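Read as drawn, `CC(C)O[C:4]1=[CH:1][C@H:7]2O[C@@H:8]1[CH:3]=[CH:5]2>>CC(C)O[C:4]#[CH:1].o1[cH:7][cH:5][cH:3][cH:8]1` carries one substituent beyond hydrogen on its reacting atoms: an isopropoxy group, joined through its oxygen to C4. The step drawn here, read from left to right, is a retro-Diels-Alder loss of an alkyne from a 7-oxanorbornadiene to a furan.

The reactant is a bicycle with C7 and C8 as its bridgeheads, each bearing one hydrogen. Three bridges join these two carbons: the ring oxygen by itself, a two-carbon bridge made of C1 and C4, and a two-carbon bridge made of C5 and C3. Each carbon bridge holds a double bond, C4-C1 in the one and C5-C3 in the other. The skeleton contains two five-membered rings, which share the oxygen and both bridgeheads, and one six-membered carbon ring made up of the two carbon bridges and the bridgeheads. On the substituted bridge, C1 bears one hydrogen and is bonded to C7, while C4 bears the isopropoxy group and is bonded to C8. The isopropoxy group therefore stands one bond away from the bridgehead C8. On the other bridge, C3 is bonded to C8, C5 is bonded to C7, and each bears one hydrogen.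

Two bonds break in this step, C7-C1 and C8-C4, and these are the two links between the substituted bridge and the bridgeheads. C4-C1 becomes the triple bond of the alkyne, which has the isopropoxy group on C4 and a hydrogen on C1. C7-C5 rises to a double bond, C3-C8 rises to a double bond, and C5-C3 drops to a single bond. The new furan ring keeps the oxygen between C7 and C8.

The geometries come from B3LYP-D3(BJ)/def2-SVP; the barriers, electronic energies in the gas phase, count from the reactant at its lowest located minimum. This step's barrier reads 42.6 kcal/mol at B3LYP-D3(BJ)/def2-SVP and 41.4 kcal/mol at B3LYP-D3(BJ)/def2-TZVP, a move by -1.2 kcal/mol. The class's own record, 153 steps computed alike: a median move of -1.6 kcal/mol, eight of ten from -2.4 kcal/mol to -1.2 kcal/mol: this step lies at the upper edge of that span. Add the class's median to a barrier at B3LYP-D3(BJ)/def2-SVP: in eight of ten or more of these steps the sum lay within 0.8 kcal/mol of the barrier at B3LYP-D3(BJ)/def2-TZVP; on a next step of the class allow for as much. Tried on this step: 41.0 kcal/mol expected, 41.4 kcal/mol found at B3LYP-D3(BJ)/def2-TZVP: off by 0.4 kcal/mol, inside the allowance. On the same geometries the more reliable ωB97M-V/def2-TZVP gives this step a barrier of 48.6 kcal/mol.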